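`N#C[C@H]1[C@H](C(F)(F)F)[C@@H:8]2[C:6](=O)[O:3][C@H:2]1[CH:7]=[CH:9]2`

A: Start with the reacting atoms of the bicyclic reactant. C8 carries the carbonyl carbon C6 and stands next to the carbon with the trifluoromethyl group. C2 carries the ring oxygen O3 and stands next to the carbon with the cyano group. C7, on C2, and C9, on C8, share the double bond of the bridge.

B: And the step as drawn?

A: `N#C[C@H]1[C@H](C(F)(F)F)[C@@H:8]2[C:6](=O)[O:3][C@H:2]1[CH:7]=[CH:9]2>>O=[C:6]=[O:3].N#C[C@H]1[C@H](C(F)(F)F)[CH:8]=[CH:9][CH:7]=[CH:2]1`

B: So C8-C6 and C2-O3 break, and C6 leaves with both its oxygens.

A: O3-C6 gains double-bond character. C8-C9 rises to a double bond, and so does C7-C2, while C9-C7 drops to a single bond. What stays is a six-membered ring with two double bonds, still bearing the cyano and trifluoromethyl groups.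

A: The step drawn here, read from left to right, is a retro-Diels-Alder loss of carbon dioxide from the bicyclic adduct of a 2-pyrone and an alkene.

B: How high is the saddle point of this step, and how far does that number differ from level to level? What is the reaction energy at each level?

A: The saddle point and the minima on both sides were optimised at B3LYP-D3(BJ)/def2-SVP. Every other level here is a single point on those structures.

B: Then start at the geometry's own level.

A: The setting, unless another is named: electronic energy, B3LYP-D3(BJ)/def2-SVP, the gas phase, with a barrier measured from the reactant at its lowest located minimum. For this step the calculation arrives at a barrier that comes to 34.5 kcal/mol above the reactant at its lowest located minimum, in electronic energy at B3LYP-D3(BJ)/def2-SVP in the gas phase.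

B: What does PBE0-D3(BJ)/def2-SVP give on those structures?

A: That single point yields a barrier that comes to 39.8 kcal/mol above the reactant at its lowest located minimum, in electronic energy at PBE0-D3(BJ)/def2-SVP//B3LYP-D3(BJ)/def2-SVP in the gas phase.

B: And with PBE0-D3(BJ)/def2-TZVP?

A: The single point there returns a barrier that comes to 38.5 kcal/mol above the reactant at its lowest located minimum, in electronic energy at PBE0-D3(BJ)/def2-TZVP//B3LYP-D3(BJ)/def2-SVP in the gas phase.

B: Now ωB97M-V/def2-TZVP?

A: For that one the calculation has a barrier that comes to 41.5 kcal/mol above the reactant at its lowest located minimum, in electronic energy at ωB97M-V/def2-TZVP//B3LYP-D3(BJ)/def2-SVP in the gas phase.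

B: And ωB97X-D/6-311+G(d,p)?

A: This last single point delivers a barrier that comes to 39.1 kcal/mol above the reactant at its lowest located minimum, in electronic energy at ωB97X-D/6-311+G(d,p)//B3LYP-D3(BJ)/def2-SVP in the gas phase.

B: Turn to the two sides of the equation. What does the reaction energy come to at each level, in the same order?

A: The geometry's own level has a reaction energy that comes to -3.8 kcal/mol between the separate, relaxed molecules of the two sides, in electronic energy at B3LYP-D3(BJ)/def2-SVP in the gas phase. The first single point brings a reaction energy that comes to 3.4 kcal/mol between the separate, relaxed molecules of the two sides, in electronic energy at PBE0-D3(BJ)/def2-SVP//B3LYP-D3(BJ)/def2-SVP in the gas phase. The second carries a reaction energy that comes to -1.6 kcal/mol between the separate, relaxed molecules of the two sides, in electronic energy at PBE0-D3(BJ)/def2-TZVP//B3LYP-D3(BJ)/def2-SVP in the gas phase. The third holds a reaction energy that comes to -2.9 kcal/mol between the separate, relaxed molecules of the two sides, in electronic energy at ωB97M-V/def2-TZVP//B3LYP-D3(BJ)/def2-SVP in the gas phase. The fourth closes the series with a reaction energy that comes to -5.8 kcal/mol between the separate, relaxed molecules of the two sides, in electronic energy at ωB97X-D/6-311+G(d,p)//B3LYP-D3(BJ)/def2-SVP in the gas phase.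

B: Now set each barrier against the geometry's own level, again in that order. What is the shift at PBE0-D3(BJ)/def2-SVP?

A: Going from B3LYP-D3(BJ)/def2-SVP to PBE0-D3(BJ)/def2-SVP//B3LYP-D3(BJ)/def2-SVP, in electronic energy in the gas phase, raises the barrier, counted from the reactant at its lowest located minimum, by 5.3 kcal/mol.

B: And at PBE0-D3(BJ)/def2-TZVP?

A: Going from B3LYP-D3(BJ)/def2-SVP to PBE0-D3(BJ)/def2-TZVP//B3LYP-D3(BJ)/def2-SVP, in electronic energy in the gas phase, raises the barrier, counted from the reactant at its lowest located minimum, by 4.0 kcal/mol.

B: At ωB97M-V/def2-TZVP?

A: Going from B3LYP-D3(BJ)/def2-SVP to ωB97M-V/def2-TZVP//B3LYP-D3(BJ)/def2-SVP, in electronic energy in the gas phase, raises the barrier, counted from the reactant at its lowest located minimum, by 7.0 kcal/mol.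

B: And at ωB97X-D/6-311+G(d,p)?

A: Going from B3LYP-D3(BJ)/def2-SVP to ωB97X-D/6-311+G(d,p)//B3LYP-D3(BJ)/def2-SVP, in electronic energy in the gas phase, raises the barrier, counted from the reactant at its lowest located minimum, by 4.6 kcal/mol.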